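`COC(=O)[C:3](C)=[N+:4]=[N-:7].N#C[C:1]#[CH:6]>>COC(=O)[C@:3]1(C)[N:4]=[N:7][CH:6]=[C:1]1C#N`

`C[C:3](c1ccccc1)=[N+:4]=[N-:7].N#C[C:1]#[CH:6]>>C[C@:3]1(c2ccccc2)[N:4]=[N:7][CH:6]=[C:1]1C#N`

As drawn, from left to right, either reaction is a 1,3-dipolar cycloaddition of a diazo compound to an alkyne.

The alkyne stays the same in the methoxycarbonyl member and the phenyl member: C6 carries a hydrogen and is triple-bonded to C1, and C1 carries a cyano group. The diazo unit stays the same as well, with C3 double-bonded to N4 and N4 double-bonded to the end nitrogen N7, a positive formal charge on N4 and a negative one on N7. C3 carries a methyl group in both members.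

The bond changes are also shared. C3-C1 forms, and N7-C6 forms. C3-N4 drops to a single bond, and C1-C6 drops to a double bond. As drawn, no bond breaks outright.

The one changed group sits on C3. In the methoxycarbonyl member, C3 carries a methyl ester through its carbonyl carbon; in the phenyl member, it carries a benzene ring directly. C3 takes on a new bond, which places the changed group right on a reacting atom.

Each product is a neutral five-membered ring of C3, N4, N7, C6 and C1, drawn with double bonds between N4 and N7 and between C6 and C1. C3 is now a ring carbon with four single bonds: to N4, to C1, to the methyl group and to the changed group.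

The energies at both levels rest on the geometries optimised at B3LYP-D3(BJ)/def2-SVP; no lower barrier is named where the two lie within 1.0 kcal/mol; the barriers are told in electronic energy, in the gas phase; either member's barrier starts from the separated molecules.

The barriers at B3LYP-D3(BJ)/def2-SVP are 10.4 kcal/mol for the methoxycarbonyl member and 5.8 kcal/mol for the phenyl member: the phenyl member has the lower one, by 4.6 kcal/mol.

At B3LYP-D3(BJ)/def2-TZVP, the methoxycarbonyl member has a barrier of 13.1 kcal/mol and the phenyl member one of 7.8 kcal/mol: the phenyl member has the lower one, by 5.3 kcal/mol.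

Going from B3LYP-D3(BJ)/def2-SVP to B3LYP-D3(BJ)/def2-TZVP, the barrier of the methoxycarbonyl member moves by +2.7 kcal/mol, that of the phenyl member by +2.0 kcal/mol; taken as the phenyl member's barrier less the methoxycarbonyl member's, the gap is -4.6 kcal/mol at B3LYP-D3(BJ)/def2-SVP and -5.3 kcal/mol at B3LYP-D3(BJ)/def2-TZVP, a move of 0.7 kcal/mol.

With 327 pairs of 313 reactions of this class counted, a single barrier moves by a median of 2.4 kcal/mol, the gap of a pair by a median of 0.4 kcal/mol, signs left aside; eight of ten gaps keep within 1.0 kcal/mol; the order that is called at B3LYP-D3(BJ)/def2-SVP, in 226 pairs, stands at B3LYP-D3(BJ)/def2-TZVP in 201, is turned round in 1 and is too close to call in 24; the count holds this pair too.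

As for a further pair of this class, the gap at B3LYP-D3(BJ)/def2-SVP stands for the gap at B3LYP-D3(BJ)/def2-TZVP, give or take 1.0 kcal/mol in eight cases of ten; against a gap's 0.4 kcal/mol, a barrier's own median move is 2.4 kcal/mol: twice as much or more; what is counted is how the change of level carries through a pair, not the error of either level.

Here the gap moves by 0.7 kcal/mol and so lies within the 1.0 kcal/mol that eight of ten keep; the phenyl member has the lower barrier at B3LYP-D3(BJ)/def2-SVP and at B3LYP-D3(BJ)/def2-TZVP alike: the order holds.

How often such an estimate holds was counted on some computed cases of the class; for further cases it may hold less often.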